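We put the step on the board: `CC/[CH:5]=[N+:8](/C)[O-:3].CO/[CH:4]=[CH:1]/C#N>>CC[C@H:5]1[N:8](C)[O:3][C@H:4](OC)[C@H:1]1C#N`. On the left, C5 carries an ethyl group and a hydrogen and is double-bonded to N8. N8 carries a methyl group and O3, with a formal positive charge on N8 and a formal negative charge on O3. On the alkene, C4 carries a methoxy group and C1 carries a cyano group. Across the arrow we draw two new bonds, C5-C1 and O3-C4. C5-N8 drops to a single bond, and C1-C4 drops to a single bond. The product as drawn holds a five-membered ring.

As drawn, from left to right, this step is a 1,3-dipolar cycloaddition of a nitrone to an alkene.

What would we guess from these drawings alone? From the structures one would expect the cyano group on C1 to lower the alkene's empty orbital and speed the reaction. The forecaster reasoned that the methoxy group on C4 would partly offset this, and that the alkene would be only moderately activated. It expected the ethyl, methoxy and cyano groups to raise the barrier somewhat. For the overall energy, the forecaster reasoned that turning two pi bonds into two sigma bonds should release a good deal of energy. The forecaster expected the lost conjugation of the cyano group and the closing of the ring to temper that release.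

The transition state we are discussing has the exo shape. We fix the convention before any energy: unless something else is named, barriers are counted from the separated molecules and given in electronic energy, in the gas phase, at ωB97M-V/def2-TZVP//B3LYP-D3(BJ)/def2-SVP. The calculation gives an 11.1 kcal/mol barrier in electronic energy above the separated molecules at ωB97M-V/def2-TZVP//B3LYP-D3(BJ)/def2-SVP in the gas phase. The blind forecast of 14.5 kcal/mol for the barrier in electronic energy above the separated molecules at ωB97M-V/def2-TZVP//B3LYP-D3(BJ)/def2-SVP in the gas phase lies 3.4 kcal/mol over the calculated value.

Now we walk through the kinds of energy for this same saddle point. Next on the board comes a 12.1 kcal/mol barrier in electronic energy with zero-point energy above the separated molecules at ωB97M-V/def2-TZVP//B3LYP-D3(BJ)/def2-SVP in the gas phase. The enthalpy of activation is the heat content of the transition state minus that of the starting molecules, with zero-point and thermal energy included. For this step we write an 11.6 kcal/mol barrier in enthalpy above the separated molecules at ωB97M-V/def2-TZVP//B3LYP-D3(BJ)/def2-SVP in the gas phase. Free energy comes next, and the harmonic treatment yields a 25.3 kcal/mol barrier in free energy (harmonic, 1 atm) above the separated molecules at ωB97M-V/def2-TZVP//B3LYP-D3(BJ)/def2-SVP in the gas phase. Treating the low modes after Grimme yields a 25.8 kcal/mol barrier in free energy (low modes after Grimme, 1 atm) above the separated molecules at ωB97M-V/def2-TZVP//B3LYP-D3(BJ)/def2-SVP in the gas phase. Changing the standard state brings us to a 23.4 kcal/mol barrier in free energy (harmonic, 1 M) above the separated molecules at ωB97M-V/def2-TZVP//B3LYP-D3(BJ)/def2-SVP in the gas phase and a 23.9 kcal/mol barrier in free energy (low modes after Grimme, 1 M) above the separated molecules at ωB97M-V/def2-TZVP//B3LYP-D3(BJ)/def2-SVP in the gas phase.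

So far every number starts from the separated molecules. The other zero on the board is the complex of the two partners. Starting there, the step faces a 19.9 kcal/mol barrier in electronic energy above the complex of the two partners at ωB97M-V/def2-TZVP//B3LYP-D3(BJ)/def2-SVP in the gas phase. In free energy, the same start gives a 22.0 kcal/mol barrier in free energy (low modes after Grimme, 1 M) above the complex of the two partners at ωB97M-V/def2-TZVP//B3LYP-D3(BJ)/def2-SVP in the gas phase.

We close on where the step leads. The step has a reaction energy of -32.8 kcal/mol in electronic energy between the separate, relaxed molecules of the two sides at ωB97M-V/def2-TZVP//B3LYP-D3(BJ)/def2-SVP in the gas phase. The blind forecast of -25.0 kcal/mol for the reaction energy in electronic energy between the separate, relaxed molecules of the two sides at ωB97M-V/def2-TZVP//B3LYP-D3(BJ)/def2-SVP in the gas phase lies 7.8 kcal/mol over the calculated value. The path has a reaction energy of -24.0 kcal/mol in electronic energy between the minima at the two ends of the path at ωB97M-V/def2-TZVP//B3LYP-D3(BJ)/def2-SVP in the gas phase. The calculation also shows a reaction energy of -16.3 kcal/mol in electronic energy between the minima at the two ends of the path at B3LYP-D3(BJ)/def2-SVP in the gas phase.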